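`C[C:2](C)=[N:9]/[C:7](N)=[C:5](\C)O`

The bonds at issue, C5-C2, C7-C5, C7-N9 and C2-N9, are those of the reaction `C[C:2](C)=[N:9]/[C:7](N)=[C:5](\C)O>>C[C:2]1(C)[N:9]=[C:7](N)[C:5]1(C)O`. In this step, as in every member of its class, a carbon-carbon bond forms, a carbon-nitrogen single bond becomes a double bond, a carbon-carbon double bond becomes a single bond and a carbon-nitrogen double bond becomes a single bond; the members are steps that start from one molecule, all from a public data set and recomputed here. For the class it counts which bonds change and which of them share an atom, nothing else in the molecule; no member has more than 10 non-hydrogen atoms. The reactant is one open chain of four reacting atoms in the order C2, N9, C7, C5, with a double bond at each end and a single bond in the middle. C2 is an imine carbon: it carries two methyl groups and its double bond to N9. N9 bears no hydrogen and is joined to C2 and C7 alone. C7 carries an amino group, and its double bond runs to C5. C5 carries one methyl group and one hydroxyl group, and it stands at the opposite end of the chain from C2. The new C5-C2 bond joins these two chain ends. C7-C5 drops to a single bond, C2-N9 drops to a single bond, and C7-N9 rises to a double bond. The product is a four-membered ring of C2, N9, C7 and C5. In it C2 is a saturated carbon with two methyl groups, C5 is a saturated carbon with a methyl and a hydroxyl group, and C7 bears the amino group and the ring's one double bond. Both barriers are electronic energies in the gas phase, counted from the minimum at the reactant end of the path, on geometries from B3LYP-D3(BJ)/def2-SVP. This step's barrier reads 35.5 kcal/mol at M06-2X/def2-TZVP and 33.6 kcal/mol at ωB97M-V/def2-TZVP, a move by -1.9 kcal/mol. Among the 289 steps of its class computed alike the median move is -2.1 kcal/mol; between -2.8 kcal/mol and -1.5 kcal/mol lie eight of ten: this step lies inside that span. What carries over to a next step computed alike is the barrier at M06-2X/def2-TZVP plus the class's median, with an allowance of 0.7 kcal/mol, as an estimate of the barrier at ωB97M-V/def2-TZVP: eight of ten or more of the counted steps lay inside. If nothing is added, this step's barrier at M06-2X/def2-TZVP is 1.9 kcal/mol off the one at ωB97M-V/def2-TZVP; with the median added the sum reads 33.4 kcal/mol and misses by 0.2 kcal/mol: within the allowance. This step is itself among the 289 steps counted.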